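I begin with the groups. In `CC[N+:3](=[CH2:7])[O-:6]`, N3 carries an ethyl group, and it is bonded to O6 and to the methylene carbon C7. N3 bears the formal plus charge, O6 the formal minus charge. In `COC(=O)OC[C:5]#[CH:9]`, C9 is the terminal alkyne carbon and carries a hydrogen. C5 is the inner alkyne carbon. A methylene group sits on C5, and through its oxygen it leads on to the methyl carbonate group.

Now the whole step as drawn: `CC[N+:3](=[CH2:7])[O-:6].COC(=O)OC[C:5]#[CH:9]>>CC[N:3]1[CH2:7][C:5](COC(=O)OC)=[CH:9][O:6]1`.

As drawn, from left to right, this step is a 1,3-dipolar cycloaddition of a nitrone to an alkyne.

I read the changes off the drawing, one at a time. Two bonds form: C7-C5 and O6-C9. C7-N3 drops to a single bond. C5-C9 goes from a triple bond to a double bond. N3 is neutral in the product, and the ethyl group stays on it. O6 stays bonded to N3 and gains C9 as a neighbour. C5 keeps its side chain, and C9 keeps its hydrogen. The drawn product holds a ring of five atoms. That much I can commit to from the structures alone. Now I turn to the calculation.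

What follows is electronic energy at B3LYP-D3(BJ)/def2-SVP in the gas phase, with each barrier counted from the complex of the two partners, wherever nothing else is named. Bond orders are Wiberg bond orders in the IAO basis.

Where does the transition state lie on the path? The transition state comes at 42% of the stretch of the path in which the bonds change. How high does the step reach there? The calculation finds a barrier that comes to 15.4 kcal/mol above the complex of the two partners, in electronic energy at B3LYP-D3(BJ)/def2-SVP in the gas phase. Beside it I place a barrier that comes to 18.5 kcal/mol above the complex of the two partners, in electronic energy at ωB97M-V/def2-TZVP//B3LYP-D3(BJ)/def2-SVP in the gas phase.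

How far have the two forming bonds come at that saddle point? Early or late is judged here by the bond orders: on average the two forming bonds have come 31% of their way at the transition state (early under 40%, late over 60%), which makes it early; the place on the way, in per cent of the stretch, is a second measure. The path runs in one stage.

I take that as settled and follow the path onward. C7-C5 and O6-C9 are the bonds to look at. Once 49% of the stretch of the path in which the bonds change lies behind, the electronic energy at B3LYP-D3(BJ)/def2-SVP in the gas phase has come to 14.6 kcal/mol above the complex of the two partners; C7-C5 measures 2.11 Å (bond order 0.44), O6-C9 measures 1.99 Å (0.44).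

I look at C7-C5 and O6-C9 once more. Once 96% of that stretch lies behind, the energy has come to -29.7 kcal/mol; C7-C5 measures 1.57 Å (bond order 0.95), O6-C9 measures 1.44 Å (1.00).

From the point at 96% of that stretch the energy has 14.1 kcal/mol yet to fall to the minimum at the product end of the path. For the step as a whole the calculation gives a reaction energy that comes to -43.8 kcal/mol between the minima at the two ends of the path, in electronic energy at B3LYP-D3(BJ)/def2-SVP in the gas phase.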